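Groups on and next to the reacting atoms, straight off the drawing: `c1coc([C:9]#[N+:5][N-:10][C:1]2=[C:6]([CH3:4])CCC2)c1>>c1coc(/[CH:9]=[N:5]/[N:10]=[C:1]2/CCC[C:6]2=[CH2:4])c1`. The step drawn here, read from left to right, is a [1,6] shift of hydrogen from a methyl group, cis to the dipole on the far carbon of the vinyl group, to the nitrile carbon of an N-vinyl nitrile imine, giving an azine. This shift is one of two rival steps of this nitrile imine, and this calculation does not show it to beat the other, ring closure to a 4H-pyrazole. In the reactant, C9 carries a furan ring through the ring carbon next to the oxygen, and it has a triple bond to N5. N5 bears the formal positive charge, and its neighbour N10 bears the formal negative charge. N10 is bonded to C1, a member of a five-membered carbocycle. C1 is double-bonded to C6, the neighbouring ring carbon. C6 holds the methyl carbon C4, and H4 is one of the three hydrogens on C4. In the step, H4 passes from C4 to C9: H4-C4 breaks and H4-C9 forms. C4-C6 rises to a double bond, and C4 ends up as a methylene carbon outside the ring. C1-N10 rises to a double bond, and C6-C1 drops to a single bond. N5-C9 goes from triple to double, and C9 in the product carries the furan ring, the former H4 and N5. Neither nitrogen has a formal charge in the product. As its zero a barrier has the reactant at its lowest located minimum; every structure stays as optimised in the gas phase; a solvent model changes the energy alone; all barriers rest on electronic energies from B3LYP-D3(BJ)/def2-SVP. The barrier of this step is 26.3 kcal/mol in the gas phase, 25.7 kcal/mol in a conductor-like polarizable continuum model of toluene; the shift with the change of medium is -0.6 kcal/mol. Across the 99 steps counted in this class, the barrier shifts by a median of -0.3 kcal/mol, in eight of ten steps by -0.5 kcal/mol to -0.1 kcal/mol; this step, itself counted, lies below that span. As for a further step of this class, its barrier in the gas phase less 0.3 kcal/mol stands for the one in the conductor-like model of toluene, the margin being 0.2 kcal/mol (so far does the span reach from its median); the margin tells how well the one medium's barrier can stand in for the other's, nothing on the continuum model's accuracy; with 0.2 kcal/mol of margin on 0.3 kcal/mol, eight cases of ten share the sign of the shift, while its size runs from -0.5 kcal/mol to -0.1 kcal/mol: which way is settled, how far is not. On the present step 26.3 kcal/mol less 0.3 kcal/mol comes out at 26.0 kcal/mol, while the conductor-like model of toluene gives 25.7 kcal/mol; the two lie 0.3 kcal/mol apart, outside the margin; the barrier in the gas phase, left as it is, lies 0.6 kcal/mol from the value computed in the conductor-like model of toluene.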